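The bonds that have to be made and broken are read off the labelled reaction as drawn: `CC(=O)/[CH:5]=[N+:1](/C)[O-:4].COC[N:6]=[CH2:9]>>COC[N:6]1[C@H:5](C(C)=O)[N:1](C)[O:4][CH2:9]1`. As drawn, from left to right, this step is a 1,3-dipolar cycloaddition of a nitrone to an imine. Two bonds form, C5-N6 and O4-C9, and none breaks. C5-N1 drops to a single bond, and N6-C9 drops to a single bond. N1-O4 is drawn as a single bond on both sides of the arrow. The new bonds join the carbon end of the nitrone to the imine nitrogen and the oxygen end of the nitrone to the imine carbon.

In the nitrone, the reacting atoms are the chain C5, N1 and O4. C5 bears one hydrogen and an acetyl group, attached through its carbonyl carbon. N1 bears a methyl group and carries the formal positive charge. O4 is terminal and carries the formal negative charge. In the imine, C9 is a methylene end with two hydrogens. N6 bears a methoxymethyl group, attached through its methylene carbon, and the ether oxygen of that group stands between this carbon and a terminal methyl group. Neither reactant contains a ring.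

The product contains a new saturated ring of five atoms: two nitrogens, one oxygen and two carbons. It carries no formal charges, and C5 is drawn as a defined stereocentre. The acetyl, methyl and methoxymethyl groups are carried through unchanged. The transition state is exo, with the acetyl carbonyl group s-trans to the reacting C5-N1 double bond, and there the reacting atoms form a ring of five atoms.

Counted from the separated molecules: electronic energies, gas phase, geometries from B3LYP-D3(BJ)/def2-SVP throughout. This step's barrier is 9.6 kcal/mol at B3LYP-D3(BJ)/def2-SVP and 15.7 kcal/mol at B3LYP-D3(BJ)/def2-TZVP: it moves by +6.1 kcal/mol. Eight of ten of the 63 steps of its class computed alike show a move between +4.3 kcal/mol and +6.5 kcal/mol, with a median of +5.2 kcal/mol: this step lies inside that span. The barrier at B3LYP-D3(BJ)/def2-SVP with the class's median added came within 1.3 kcal/mol of the barrier at B3LYP-D3(BJ)/def2-TZVP in eight of ten or more of these steps: allow for as much on a next step of the class. For this step the sum is 14.8 kcal/mol and the barrier at B3LYP-D3(BJ)/def2-TZVP 15.7 kcal/mol: 0.9 kcal/mol apart, within the allowance; taken as it is, the barrier at B3LYP-D3(BJ)/def2-SVP misses that at B3LYP-D3(BJ)/def2-TZVP by 6.1 kcal/mol; this step is one of the 63 steps counted.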